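The bonds to be made and broken are read from the reaction as drawn, `C1C[N+:6]([O-:8])=[CH:9]C1.FC(F)(F)[N:2]=[CH2:5]>>FC(F)(F)[N:2]1[C@@H:9]2CCC[N:6]2[O:8][CH2:5]1`. The step drawn here, read from left to right, is a 1,3-dipolar cycloaddition of a nitrone to an imine. One reactant is a five-membered cyclic nitrone: N6 is a ring atom with a formal positive charge, O8 is its oxygen with a formal negative charge, and C9, the ring carbon double-bonded to N6, carries one hydrogen. The other reactant is an imine, with N2 double-bonded to the methylene end C5, and N2 carries the trifluoromethyl group. The product side holds one molecule, a bicycle with two new bonds. C9-N2 forms between the nitrone carbon and the imine nitrogen, and O8-C5 forms between the nitrone oxygen and the methylene end. C9-N6 drops to a single bond, and N2-C5 drops to a single bond. As drawn, no pair of bonded atoms comes apart. A new five-membered ring holds N2, C5, O8, N6 and C9, and it shares C9-N6 with the ring of the nitrone. The formal charges on N6 and O8 are gone. C9 is a stereocentre in the product, drawn as one configuration, and neither reactant has a stereocentre. Throughout this class two molecules become one; the level is B3LYP-D3(BJ)/def2-SVP in the gas phase, for geometries and harmonic frequencies too; a reaction energy here is the product side's energy less the reactant side's, taken between the separate, relaxed molecules of the two sides; free energies are for ideal gases at 298.15 K, each species at 1 atm. This step's reaction energy is -27.8 kcal/mol in electronic energy and -10.4 kcal/mol in free energy: a correction of +17.4 kcal/mol. Two molecules end as one, so free motion has turned into vibration: the entropy term alone comes to +14.2 kcal/mol; the remaining +3.2 kcal/mol of the correction comes from zero-point energy and thermal enthalpy. Class aside, over 22,021 computed steps in which two molecules become one, none larger than 28 non-hydrogen atoms, the median of the corrections is +18.1 kcal/mol and four in five fall between +16.1 kcal/mol and +19.7 kcal/mol; for a step whose class is not counted, that gives: electronic reaction energy plus 18.1 kcal/mol, margin 2.0 kcal/mol. That count is mostly of cycloadditions, though, and a whole class of any kind can lie outside its margin, often at about 15 kcal/mol. Among 73 counted steps of this class the median correction is +17.6 kcal/mol; +17.0 kcal/mol to +18.6 kcal/mol holds four in five; this step's own correction lies inside that range. The finer rule puts the reaction energy in free energy of a further step of the class at its electronic reaction energy plus 17.6 kcal/mol, margin 1.0 kcal/mol, that range's farthest reach from its median; neither margin says how accurate a reaction energy is at this level: each measures the spread of the correction. For this step the coarser estimate is -9.7 kcal/mol, the computed value -10.4 kcal/mol: 0.7 kcal/mol away, inside the coarser rule's margin of 2.0 kcal/mol. With the class known, -27.8 kcal/mol plus 17.6 kcal/mol comes to -10.2 kcal/mol, which leaves 0.2 kcal/mol to the computed -10.4 kcal/mol, inside the class's margin of 1.0 kcal/mol; the nearer estimate is the class's.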